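`C[N:3](C)Cc1ccccc1Cl.C#C[CH2:8][Br:7]`

N3 in `C[N:3](C)Cc1ccccc1Cl` carries two methyl groups and a benzyl group, and the benzene ring of that group has a chlorine on the carbon next to the one bearing the arm. C8 in `C#C[CH2:8][Br:7]` is a methylene carbon with Br7 on it, and on its other side stands a carbon-carbon triple bond that ends in a hydrogen. Both partners are neutral as drawn. The whole step is `C[N:3](C)Cc1ccccc1Cl.C#C[CH2:8][Br:7]>>C#C[CH2:8][N+:3](C)(C)Cc1ccccc1Cl.[Br-:7]`. The new bond N3-C8 forms and C8-Br7 breaks, so N3 ends with four carbon substituents and a formal positive charge, and Br7 leaves as bromide. The step drawn here, read from left to right, is a Menshutkin reaction (an amine with an alkyl halide).

What would one expect from these structures alone? The forecaster expected the two bond changes to be coupled through a single transition state, and it expected the path to run in one stage. It expected the triple bond beside C8 to stabilise the partial positive charge at that carbon. The forecaster thought the ortho chlorine should raise the barrier slightly. It reasoned that the polar continuum should stabilise the developing ion pair and lower the barrier.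

The forecaster reasoned that C8-Br7 should change earlier than N3-C8, because the leaving group would be weakly bound and polarizable. It expected a late transition state, because the charge separation would cost energy until solvation took over.

Now to the calculation. Unless something else is named, an energy here is an electronic energy at B3LYP-D3(BJ)/ma-def2-SVP (with p functions on hydrogen) in a conductor-like polarizable continuum model of acetonitrile, and a barrier is counted from the complex of the two partners; the geometries were optimised in that medium too. Bond orders are Wiberg bond orders in the IAO basis. How do N3-C8 and C8-Br7 stand on the climb? At 25% of the stretch of the path in which the bonds change the electronic energy at B3LYP-D3(BJ)/ma-def2-SVP (with p functions on hydrogen) in a conductor-like polarizable continuum model of acetonitrile is 5.0 kcal/mol above the complex of the two partners, with N3-C8 at 2.45 Å (bond order 0.16), C8-Br7 at 2.32 Å (0.63).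

Where does the transition state lie? The transition state comes at 36% of the stretch of the path in which the bonds change. The blind forecast that the transition state would be late does not hold: judged by how far the bond changes have come, the transition state is early.

How high is the saddle point? The calculation gives a barrier in electronic energy above the complex of the two partners at B3LYP-D3(BJ)/ma-def2-SVP (with p functions on hydrogen) in a conductor-like polarizable continuum model of acetonitrile that comes to 5.7 kcal/mol. Beside it stands a barrier in electronic energy above the complex of the two partners at ωB97M-V/def2-TZVP//B3LYP-D3(BJ)/ma-def2-SVP (with p functions on hydrogen) in a conductor-like polarizable continuum model of acetonitrile that comes to 12.3 kcal/mol. The blind forecast of 22.0 kcal/mol for the barrier in electronic energy above the complex of the two partners at B3LYP-D3(BJ)/ma-def2-SVP (with p functions on hydrogen) in a conductor-like polarizable continuum model of acetonitrile lies 16.3 kcal/mol over the calculated value.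

How many stages does the path have? The blind forecast that the path would run in one stage holds: the path has a single stage.

Do the two bonds change together or one after the other? The forecast that C8-Br7 would change before N3-C8 along the path has the numbers leaning in its favour: the bond orders put C8-Br7 ahead, though not by enough on every measure for a firm call.

Now N3-C8 and C8-Br7 once more: at 77% of the stretch of the path in which the bonds change the electronic energy at B3LYP-D3(BJ)/ma-def2-SVP (with p functions on hydrogen) in a conductor-like polarizable continuum model of acetonitrile is 5.7 kcal/mol below the complex of the two partners, with N3-C8 at 1.88 Å (bond order 0.67), C8-Br7 at 2.81 Å (0.11). The point at 77% of that stretch is not the path's end: its energy stands 21.7 kcal/mol above the minimum at the product end of the path. The step comes with a -27.4 kcal/mol reaction energy in electronic energy between the minima at the two ends of the path at B3LYP-D3(BJ)/ma-def2-SVP (with p functions on hydrogen) in a conductor-like polarizable continuum model of acetonitrile.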